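Look with me at the reactant, `[H]/[O+]=[CH:5]\[N:3](C=C)[O-:2]`, and read what sits around the reacting atoms. N3 carries three things: a vinyl group, the negatively charged oxygen O2, and the carbon C5. C5 in turn bears one hydrogen and is drawn with a double bond to a protonated oxygen, which holds the positive formal charge. So you have a plus and a minus in one molecule, separated by three bonds, with C5 and N3 in between.

Now look at the product, `C=C[N:3]1[O:2][CH:5]1O`. What has happened? O2 is bonded to C5, and both formal charges are gone. The protonated oxygen has become a plain hydroxyl group on C5, and the vinyl group still hangs on N3. Only one new bond is drawn: C5-O2 forms. With it N3, O2 and C5 make up a ring in the product, and at the saddle point the reacting atoms likewise form a ring of three atoms.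

Where were the geometries found? The saddle point and the minima on both sides were optimised at B3LYP-D3(BJ)/def2-SVP, and each further level is a single point on those structures. That leaves you with two questions. How high is the barrier for this closure? And how much does the number move when the level changes?

One convention before any energy: what follows is electronic energy at B3LYP-D3(BJ)/def2-SVP in the gas phase wherever nothing else is named, with each barrier counted from the minimum at the reactant end of the path.

For the height of the climb at the geometry's own level, the calculation gives a 48.7 kcal/mol barrier in electronic energy above the minimum at the reactant end of the path at B3LYP-D3(BJ)/def2-SVP in the gas phase. The energy between the two ends comes out as a reaction energy in electronic energy between the minima at the two ends of the path at B3LYP-D3(BJ)/def2-SVP in the gas phase that comes to 14.0 kcal/mol.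

Take away the dispersion term and keep everything else, and the calculation gives a 48.6 kcal/mol barrier in electronic energy above the minimum at the reactant end of the path at B3LYP/def2-SVP//B3LYP-D3(BJ)/def2-SVP in the gas phase. As for that term, at B3LYP-D3(BJ)/def2-SVP, in electronic energy, the D3(BJ) dispersion term moves the barrier, counted from the minimum at the reactant end of the path, by 0.1 kcal/mol, which counts as about the same.

Next in line, the calculation gives a 48.6 kcal/mol barrier in electronic energy above the minimum at the reactant end of the path at M06-2X/def2-TZVP//B3LYP-D3(BJ)/def2-SVP in the gas phase. Set against the starting number, in electronic energy in the gas phase, the change from B3LYP-D3(BJ)/def2-SVP to M06-2X/def2-TZVP//B3LYP-D3(BJ)/def2-SVP moves the barrier, counted from the minimum at the reactant end of the path, by 0.1 kcal/mol, which counts as about the same. For the two ends you get a reaction energy in electronic energy between the minima at the two ends of the path at M06-2X/def2-TZVP//B3LYP-D3(BJ)/def2-SVP in the gas phase that comes to 7.5 kcal/mol.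

What about the remaining level? There the calculation gives a 46.2 kcal/mol barrier in electronic energy above the minimum at the reactant end of the path at ωB97M-V/def2-TZVP//B3LYP-D3(BJ)/def2-SVP in the gas phase, alongside a reaction energy in electronic energy between the minima at the two ends of the path at ωB97M-V/def2-TZVP//B3LYP-D3(BJ)/def2-SVP in the gas phase that comes to 8.2 kcal/mol. As for the shift, in electronic energy in the gas phase, the change from B3LYP-D3(BJ)/def2-SVP to ωB97M-V/def2-TZVP//B3LYP-D3(BJ)/def2-SVP lowers the barrier, counted from the minimum at the reactant end of the path, by 2.5 kcal/mol.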